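`O=[C:2]=[N:3]CO.C[CH:1]=O`

Start with the ring of four reacting atoms at the saddle point, C1, C2, N3 and H1, and read them off the reaction as drawn: `O=[C:2]=[N:3]CO.C[CH:1]=O>>C[C:1](=O)[C:2](=O)[NH:3]CO`. The steps classed with this one are steps that start from two molecules, taken from a public data set and computed anew; they share one pattern of bonds with it: a carbon-carbon bond forms, a hydrogen-nitrogen bond forms, a carbon-hydrogen bond breaks and a carbon-nitrogen double bond becomes a single bond. Membership goes by the changing bonds and by which of them share an atom, not by what else the molecules bear; the largest member has 10 non-hydrogen atoms.

What are the two molecules? One is hydroxymethyl isocyanate, a chain of oxygen, C2 and N3 joined by two double bonds, with a hydroxymethyl group on N3. The other is acetaldehyde, whose carbonyl carbon C1 carries a methyl group, a doubly bonded oxygen and the hydrogen H1. Which carbons are joined? The aldehyde carbon C1 and the central carbon of the isocyanate, C2: C2-C1 forms as a new bond. Where does H1 end up? It is the atom shared by two of the changes: C1-H1 breaks and N3-H1 forms. What becomes of the nitrogen's link to the central carbon? N3-C2 drops to a single bond. And what is new in the product? Two carbonyl carbons are now directly bonded through C2-C1. C1 bears the methyl group, its oxygen and C2, with no hydrogen left on it. C2 bears its oxygen, C1 and N3, and N3 bears the former H1 and the hydroxymethyl group, which makes that end a secondary amide.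

Both barriers count from the separated molecules, at B3LYP-D3(BJ)/def2-SVP, with geometries and harmonic frequencies of that level, as ideal gases at 298.15 K and 1 atm each; in this class two molecules meet at the saddle point. Zero-point energy, thermal enthalpy and entropy all change on the way up; the first two changes, and minus the temperature times the third, make the electronic barrier a free energy of activation. This step's barrier: 65.7 kcal/mol in electronic energy, 74.2 kcal/mol in free energy; the correction is +8.5 kcal/mol. The entropy term alone comes to +11.2 kcal/mol: at the saddle point two molecules move as one unit, and free motion has turned into vibration. 75 steps counted for the class: a median correction of +9.0 kcal/mol, four in five between +7.4 kcal/mol and +11.2 kcal/mol; this step's correction lies inside that range. The rule to carry over: electronic barrier plus 9.0 kcal/mol gives the barrier in free energy, within 2.2 kcal/mol for at least four in five counted steps. Applied here the rule yields 74.7 kcal/mol, the calculation 74.2 kcal/mol; that leaves 0.5 kcal/mol, which is inside the margin.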